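What could a forecaster see here? It saw the structures and the bonds that change. What could it not see? It saw no energy and no length from the calculation. The reaction as drawn is `C1CN(c2ccc(cc2)F)CCN1Cc1cc(ccc1OC)[C@@H]1[C@@H]2Nc3ccccc3[C@@H]2C[C@@H](C(=O)O)[N:5]1CCC[CH2:8][Br:3]>>c12c(cccc2)N[C@H]2[C@@H](c3ccc(OC)c(c3)CN3CCN(CC3)c3ccc(cc3)F)[N+:5]3([CH2:8]CCC3)[C@H](C(=O)O)C[C@H]21.[Br-:3]`. Read left to right, the step is a cyclisation in which an amine displaces bromide from its own chain. In the reactant N5 bears a four-carbon chain, and the terminal carbon of that chain, C8, carries Br3. N5-C8 forms and C8-Br3 breaks. In the product N5 bears a formal positive charge and bromide stands apart as an anion. The product also holds a new five-membered ring.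

How high should the barrier be? The forecaster reasoned that two neutral groups would become a cation and an anion in the gas phase. It judged this charge separation to be the main cost. The forecaster thought the tether would freeze only a few rotors. It reasoned that the closing ring would keep nitrogen, carbon and bromine from a straight line. It expected the aryl and acid groups beside N5 to hinder the fourth bond. It also expected the acid to lower the nucleophilicity of N5 slightly. The acid proton or the indoline hydrogen might stabilise the departing bromide. The forecaster judged that these aids would offset the hindrance only in part.

And what should the lengths be? The forecaster reasoned that charge separation in the gas phase would make the transition state late. It expected C8-Br3 to be well stretched. It expected N5-C8 to be fairly short and somewhat longer than a finished bond.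

What must be settled before any of this can be tested? The source of the energies and geometries is OrbMol v2, a neural network potential. Gas-phase free energy (low modes treated after Grimme, at 298 K and 1 atm) is meant, counted from the minimum on the reactant side.

How high is the step? The climb comes out as a barrier of 33.7 kcal/mol. The blind guess of 25.0 kcal/mol for the barrier ended up 8.7 kcal/mol too low. The path was followed from one starting conformer.

What separates reactant and product? The calculation gives a reaction energy of 16.6 kcal/mol between the two end minima, where the products remain together as an ion pair.

What does the saddle point look like? Here GFN2-xTB supplied the bond orders, of Wiberg's kind. Bond orders come next, with N5-C8 with a bond order of 0.39 in the transition structure and C8-Br3 with a bond order of 0.48.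

How long are the two bonds? The yardstick for the nitrogen-carbon bond is N5-C8 at 1.52 Å in the path's last minimum. Against it stands N5-C8 at 1.96 Å at the saddle point. The guess of 2.08 Å for N5-C8 lay 0.12 Å too long.

What of the bond to bromine? The reference for this carbon-bromine bond is C8-Br3 at 1.95 Å at the path's start. The optimised geometry then shows C8-Br3 at 2.58 Å at the transition state. The forecast of 2.55 Å for C8-Br3 came out 0.03 Å too short. The potential approximates ωB97M-V with def2-TZVPD. The uphill reaction energy belongs to the gas phase. A polar solvent stabilises the ammonium and bromide ions, and there such a ring closure runs downhill.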